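In `C[C:6]#[N+:5][S-:1].CCO[CH:7]=[C:9](C)C>>CCO[C@@H:7]1[C:6](C)=[N:5][S:1][C:9]1(C)C`, which bonds have to be made and broken among C6, N5, S1, C7 and C9?

As drawn, from left to right, this step is a 1,3-dipolar cycloaddition of a nitrile sulfide to an alkene.

Let us take it bond by bond. Two bonds form: C6-C7 and S1-C9. Each of them joins an atom of one molecule to an atom of the other, and neither stands in the drawn reactants. No bond breaks outright. Two bonds change their order: C6-N5, a triple bond in `CC#[N+][S-]`, drops to a double bond, and C7-C9, a double bond in `CCOC=C(C)C`, drops to a single bond.

Now look at what sits at these atoms. The nitrile sulfide is a chain of C6, N5 and S1. C6 carries a methyl group, N5 carries a formal positive charge, and S1 carries a formal negative charge and has one bond, to N5. In the alkene, the two ends differ. C7 bears an ethoxy group, attached through its oxygen, and one hydrogen. C9 bears two methyl groups and no hydrogen. The drawing pairs the ends in one particular way: C6 bonds to C7, the end with the ethoxy group, and S1 bonds to C9, the end with the two methyl groups.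

The product, `CCO[C@@H:7]1[C:6](C)=[N:5][S:1][C:9]1(C)C`, has a new ring of five atoms, and the two formal charges are gone. In that ring C6 bears its methyl group and C7 is a stereocentre, drawn with one configuration. C9 now bears sulfur beside its two methyl groups.

In this class two molecules meet at the saddle point; level, geometries and harmonic frequencies: B3LYP-D3(BJ)/def2-SVP; ideal gases, 298.15 K, 1 atm each; barriers count from the separated molecules. The Gibbs free energy of activation is the electronic barrier plus the changes in zero-point energy and thermal enthalpy, plus the entropy term, which is minus the temperature times the change in entropy. In electronic energy 9.8 kcal/mol, in free energy 23.1 kcal/mol: this reaction's correction comes to +13.3 kcal/mol. By itself the entropy term is +13.0 kcal/mol: two molecules that moved freely are one unit at the saddle point, and that motion is now vibration. Four in five of 491 counted reactions of the class show a correction from +12.2 kcal/mol to +14.8 kcal/mol, median +13.3 kcal/mol; here it lies inside that range. For a further reaction of the class: its electronic barrier plus 13.3 kcal/mol, margin 1.5 kcal/mol: enough in at least four of five counted reactions. For this reaction the sum is 23.1 kcal/mol, the computed barrier 23.1 kcal/mol: a gap of 0.0 kcal/mol, inside the margin.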